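Look at the drawing with me, and start with the groups around the reacting atoms: `[BH3-:7][NH3+:4].CC[C:2](C(F)F)=[O:1]>>[BH2:7][NH2:4].CC[C@@H:2](C(F)F)[OH:1]`.

The step drawn here, read from left to right, is a transfer of two hydrogens from an amine borane to a carbonyl group.

On the left you have two molecules. One is the amine borane `[BH3-:7][NH3+:4]`, drawn with a negative formal charge on the boron B7 and a positive one on the nitrogen N4; H7 sits on B7 and H4 on N4. The other is the ketone `CC[C:2](=[O:1])C(F)F`, whose carbonyl carbon C2 carries an ethyl group and a difluoromethyl group, with O1 as its oxygen. What do you find on the right? The amine borane has become `[BH2:7][NH2:4]`, drawn neutral, and the ketone has become the alcohol `CC[C@H:2]([OH:1])C(F)F`. Which bonds are new there? H7-C2 forms and H4-O1 forms. Which are gone? B7-H7 breaks and H4-N4 breaks. What happens to the carbonyl group? C2-O1 drops to a single bond, and C2 is now a stereocentre, drawn as one mirror form.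

Both reaction energies are differences between the separate, relaxed molecules of the two sides, product side less reactant side; the class is one in which two molecules become two others; a single level serves throughout, B3LYP-D3(BJ)/def2-SVP in the gas phase, for geometries and harmonic frequencies too; each species counts as an ideal gas at 1 atm, 298.15 K. For this step the calculation gives a reaction energy of -24.6 kcal/mol in electronic energy and of -22.1 kcal/mol in free energy: its correction is +2.5 kcal/mol. By itself the entropy term is +1.2 kcal/mol: no molecule is gained or lost, so little free motion is traded for vibration or back; the remaining +1.3 kcal/mol of the correction comes from zero-point energy and thermal enthalpy. Over 2,071 computed steps of every class in which two molecules become two others (up to 23 non-hydrogen atoms), +1.9 kcal/mol is the median correction, and from +0.1 kcal/mol to +3.7 kcal/mol lie four in five; where no class is known, add 1.9 kcal/mol to the electronic reaction energy and keep a margin of 1.8 kcal/mol. A step run backwards has the opposite correction, though, so that estimate holds only for steps like those counted. In this class by itself 296 steps are counted: a median correction of +2.2 kcal/mol, with four in five from +1.1 kcal/mol to +2.9 kcal/mol; this step lies inside that range. To estimate the reaction energy in free energy of a further step of this class, add 2.2 kcal/mol to its electronic reaction energy and allow 1.1 kcal/mol (how far that range reaches from its median); the two margins come from how far the corrections scatter; the error of the level itself is in neither. This step by the coarser rule: -22.7 kcal/mol, against -22.1 kcal/mol from the calculation, a gap of 0.6 kcal/mol, inside that rule's margin of 1.8 kcal/mol. By the class's median, -24.6 kcal/mol plus 2.2 kcal/mol, the estimate for this step is -22.4 kcal/mol: a gap of 0.3 kcal/mol to the computed -22.1 kcal/mol, inside the class's margin of 1.1 kcal/mol; of the two the class's rule lands nearer.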